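`F[C:4]1=[CH:9][C@@H:7](c2ccccc2)[N:5]=[N:1][CH2:3]1`

I start with the one change: the group on C4. The fluoro member is `F[C:4]1=[CH:9][C@@H:7](c2ccccc2)[N:5]=[N:1][CH2:3]1`, with a fluorine on that carbon. The formyl member is `O=C[C:4]1=[CH:9][C@H:7](c2ccccc2)[N:5]=[N:1][CH2:3]1`, with a formyl group there. Both are six-membered rings, and both carry the phenyl group on C7. I write out the step for the fluoro member: `F[C:4]1=[CH:9][C@@H:7](c2ccccc2)[N:5]=[N:1][CH2:3]1>>F[C:4](/[CH:9]=[CH:7]/c1ccccc1)=[CH2:3].[N:5]#[N:1]`. Two bonds break, C7-N5 and C3-N1, and the two nitrogens leave as one molecule. C7-C9 rises to a double bond, C4-C3 rises to a double bond, N1-N5 rises to a triple bond, and C9-C4 drops to a single bond.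

Now I place the group. C4 itself loses no bond to any neighbour. It is bonded directly to C3, an atom that loses a bond. C7 is reached from C4 through C9. I have two questions. How high is the barrier in each member? And what happens at each bond that breaks?

I take the barrier now. Energies are given in electronic energy at ωB97M-V/def2-TZVP//B3LYP-D3(BJ)/def2-SVP in the gas phase, unless something else is named, and a barrier is counted from the reactant at its lowest located minimum. In the calculation, from the formyl member to the fluoro member the barrier in electronic energy above the reactant at its lowest located minimum at ωB97M-V/def2-TZVP//B3LYP-D3(BJ)/def2-SVP in the gas phase goes up by 1.7 kcal/mol, from 8.4 kcal/mol to 10.1 kcal/mol.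

I turn to the transition state of each member. Bond orders are Wiberg bond orders in the IAO basis and charges are IAO charges, at B3LYP-D3(BJ)/def2-SVP. As computed, the transition state is early in both members. The group stands on C4, bonded to C3. The bond I ask about now is C3-N1. How far has it come? By the calculation, the share of its change in bond order that C3-N1 has made at the transition state of the fluoro member, 28%, is larger than that at the transition state of the formyl member, 18%. I move on to the other breaking bond, C7-N5, and to its carbon. The two members are about the same in the share of its change in bond order that C7-N5 has made and the charge on C7, all at the transition state.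

That leaves the nitrogens. What charge does N1 carry? The charge on N1 at the transition state of the fluoro member, -0.06 e, is more negative than that at the transition state of the formyl member, -0.03 e. For its neighbour, the fluoro member has -0.08 e on N5 at the transition state of the fluoro member, and the formyl member has -0.06 e on N5 at the transition state of the formyl member.

Where does the step end? Each member ends as an open chain plus the nitrogen molecule. For the whole step, the reaction energy in electronic energy between the separate, relaxed molecules of the two sides at ωB97M-V/def2-TZVP//B3LYP-D3(BJ)/def2-SVP in the gas phase for the formyl member, -39.1 kcal/mol, is higher than that for the fluoro member, -42.8 kcal/mol. I look at the two barriers once more. The barrier in electronic energy above the reactant at its lowest located minimum at B3LYP-D3(BJ)/def2-SVP in the gas phase for the fluoro member, 7.2 kcal/mol, is higher than that for the formyl member, 4.4 kcal/mol.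

I go back to the atom beside the group. What charge sits on C3? The charge on C3 at the transition state of the formyl member, -0.19 e, is more positive than that at the transition state of the fluoro member, -0.23 e.

Does the charge on C3 go along with the barrier in this pair?

In this pair the lower barrier in electronic energy above the reactant at its lowest located minimum at ωB97M-V/def2-TZVP//B3LYP-D3(BJ)/def2-SVP in the gas phase goes with the less negative charge on C3 at the transition state.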